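Let us stand at the reactant end, where nothing has changed yet, and simply read what is drawn on the board. One partner is the vinyl azide, `C=C[N:5]=[N+:4]=[N-:8]`. Its three nitrogens run in a chain: N5 carries the vinyl group, N4 in the middle bears the formal positive charge, and N8 at the terminus bears the formal negative charge. The other partner is the nitroalkene, `C[C:2]([N+](=O)[O-])=[CH2:7]`. Here C2 holds both the methyl group and the nitro group, and C7 is the unsubstituted methylene end. The product we are heading for is `C=C[N:5]1[N:4]=[N:8][CH2:7][C@@:2]1(C)[N+](=O)[O-]`, a ring of five atoms as drawn, in which N5 is joined to C2 and N8 is joined to C7.

So the bookkeeping is this. N5-C2 forms and N8-C7 forms. The double bonds C2-C7 and N5-N4 each drop to a single bond. In the azide chain, N4-N8 is drawn double on both sides, so we let that one be.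

What do we want to know? How high is the climb? Where on the path does the transition state lie? And how do the two new bonds stand at the points we stop at?

We need conventions on the board. For the energies, unless something else is named, an energy here is an electronic energy at B3LYP-D3(BJ)/def2-SVP in the gas phase, and a barrier is counted from the complex of the two partners. For the bonding, charges are IAO charges and bond orders are Wiberg bond orders in the IAO basis.

Now we walk. Our opening stop is a place on the climb, and what we look at there is the pair of contacts between the ends of the azide and the two alkene carbons: at 24% of the stretch of the path in which the bonds change the electronic energy at B3LYP-D3(BJ)/def2-SVP in the gas phase is 16.3 kcal/mol above the complex of the two partners, with N5-C2 at 2.34 Å (bond order 0.14), N8-C7 at 2.25 Å (0.20).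

Next we ask for the top itself. Computed, the transition state lies at 41% of the stretch of the path in which the bonds change. At that place the reacting atoms form a ring of five atoms. On its character, judged by how far the bond changes have come, the transition state is early. The height of the climb comes out as a barrier of 19.4 kcal/mol in electronic energy above the complex of the two partners at B3LYP-D3(BJ)/def2-SVP in the gas phase. Beside it we write the second evaluation on the same geometries, a barrier of 23.7 kcal/mol in electronic energy above the complex of the two partners at ωB97M-V/def2-TZVP//B3LYP-D3(BJ)/def2-SVP in the gas phase.

Now the question of how the changes are spread over the path. In the calculation, along the path the bonds change in one stage. For each new bond we can mark its own midpoint on the board: N5-C2 is half changed at 61% of the stretch of the path in which the bonds change, and N8-C7 is half changed at 46% of that stretch.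

What remains is the product end. There we look again at the same two contacts, now as ring bonds, and at where the energy has arrived: at 98% of the stretch of the path in which the bonds change the electronic energy at B3LYP-D3(BJ)/def2-SVP in the gas phase is 13.1 kcal/mol below the complex of the two partners, with N5-C2 at 1.55 Å (bond order 0.91), N8-C7 at 1.48 Å (0.99).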